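Which bonds are new and which are gone in the step `C[Se@@:6]([CH2:1][C:9](C(F)(F)F)=[CH2:8])=[O:7]>>C[Se:6][O:7][CH2:8][C:9](C(F)(F)F)=[CH2:1]`, and what sits at its reacting atoms?

On the left, the selenium atom Se6 carries a methyl group, the oxygen O7 and the methylene carbon C1, and C1 is bonded to C9, which bears a trifluoromethyl group and is doubly bonded to the methylene carbon C8. The step drawn here, read from left to right, is a [2,3]-sigmatropic rearrangement of an allylic sulfoxide or selenoxide (the Mislow-Evans type).

The left-hand molecule is a selenoxide: Se6 and O7 are joined by a double bond, and Se6 is drawn as a stereocentre with its configuration specified. In the right-hand molecule, Se6 has two neighbours, the methyl group and O7, and carries no stereo mark. C8 is a methylene carbon bonded to O7 and C9, and C1 is a methylene end doubly bonded to C9. On the product side C8-O7 is the new bond, and C1-Se6 is lost. C9-C1 rises to a double bond, C8-C9 drops to a single bond, and Se6-O7 drops to a single bond. Se6, O7, C8, C9 and C1 make up the ring of five atoms at the transition state.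

All energies are electronic energies in the gas phase; the geometries come from B3LYP-D3(BJ)/def2-SVP and stay the same at both levels; a reaction energy is the difference between the reactant and the product, each at its lowest located minimum. From M06-2X/def2-TZVP to ωB97M-V/def2-TZVP this step's reaction energy goes from -15.5 kcal/mol to -14.3 kcal/mol; the shift is +1.2 kcal/mol. Among the 139 steps counted for this class, the same change of level shifts the reaction energy by +1.4 kcal/mol in the median, by 0.0 kcal/mol to +2.2 kcal/mol in eight of ten; among those counted, this step lies inside that span. As to a further step of the class, the estimate of the reaction energy at ωB97M-V/def2-TZVP is the value at M06-2X/def2-TZVP plus 1.4 kcal/mol; the margin is 1.4 kcal/mol, that span's farthest reach from its median; the margin tells how well the one level can stand in for the other in this class, not how accurate either is. On this step: -15.5 kcal/mol plus 1.4 kcal/mol gives -14.1 kcal/mol; the value computed at ωB97M-V/def2-TZVP is -14.3 kcal/mol; the difference, 0.2 kcal/mol, is inside the margin.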